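All the forecaster could see were the structures, the bonds that change, the level and the medium, and it could see no number from the calculation. The reaction as drawn is `c1(c(N)[c:1](c(C)nn1CCCC)[CH:9]=[CH2:4])=O.C1CCC[CH:5]C1>>O=c1c(N)[c:1](c(nn1CCCC)C)[CH:9][CH2:4][CH:5]1CCCCC1`. The step is an addition of a carbon radical to the unsubstituted end of a vinyl arene.

A reader at the bench can take the same things from the drawing. C5 is the radical carbon of the cyclohexyl radical, C4 is the methylene end of the vinyl group, and C9 is the vinyl carbon joined to ring carbon C1. The ring of the substrate is six-membered and holds two adjacent nitrogens. C1 sits between the carbon bearing the methyl group and the carbon bearing the amino group. C4-C5 forms and C4-C9 falls to a single bond. In the product C9 carries the unpaired electron.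

The forecaster reasoned that a new single bond would replace a pi bond. It expected the ring to stabilise the new radical at C9. A clearly exothermic step should have an early transition state with a long forming bond. The forecaster judged the cyclohexyl radical to be nucleophilic and the ring to be electron-poor. It expected polar charge transfer from the radical to the alkene to help the attack. The forecaster thought the amino group would offset part of that help. It also thought the two neighbouring groups would twist the vinyl group and limit delocalisation at C9. An early transition state should feel only part of that penalty. The forecaster reasoned that attraction between the two partners would add to the barrier. It expected a C4-C5 distance typical of alkyl radical addition to a conjugated alkene.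

Now the structures from the calculation. The substrate has C4-C9 measuring 1.33 Å at the path's start and C9-C1 measuring 1.47 Å at the path's start. The optimised product has C4-C5 at 1.55 Å at the product end of the path, C4-C9 measuring 1.49 Å at the path's product end and C9-C1 measuring 1.39 Å in the path's last minimum.

Energies come next, and the reader should know where they come from. Behind both geometries and energies stands OrbMol v2 (a neural network potential). The measure is gas-phase electronic energy, from the partners' complex. The overall step comes with a reaction energy of -30.3 kcal/mol from the first minimum to the last. For the climb, the computed step has a barrier that comes to 5.1 kcal/mol. The blind forecast of 6.5 kcal/mol for the barrier came out 1.4 kcal/mol too high. Just one starting arrangement and conformer of the partners was followed.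

That leaves the picture at the top of the climb. The saddle point has a C4-C9 length of 1.35 Å at the saddle and C9-C1 measuring 1.46 Å in the transition structure. For the new bond it has C4-C5 of length 2.32 Å in the transition structure. The forecast of 2.32 Å for C4-C5 turned out right to the printed digit. The potential approximates ωB97M-V in def2-TZVPD.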